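The diazo compound `CN(C)C(=O)[CH:7]=[N+:6]=[N-:8]` carries a dimethylamide group on C7, the carbon end of the diazo unit, and C7 also keeps one hydrogen. N8 is the terminal nitrogen. The alkyne `CS[C:5]#[C:1]C` has a methylthio group on C5 and a methyl group on C1. The product is `CS[C:5]1=[C:1](C)[N:8]=[N:6][C@H:7]1C(=O)N(C)C`, a five-membered ring that runs C7, N6, N8, C1, C5. Two bonds form, C7-C5 and N8-C1. C7-N6 drops to a single bond and C5-C1 drops to a double bond.

The step drawn here, read from left to right, is a 1,3-dipolar cycloaddition of a diazo compound to an alkyne.

Anyone holding only these drawings has two questions: how high is the climb to the saddle point, and how far down does the product lie? The forecaster reasoned that the amide group on C7 would draw electron density from the diazo unit and make it a weaker nucleophile. It reasoned that the sulfur on C5 should raise the donor orbital of the alkyne. The forecaster judged that neither partner was strongly activated for this pairing. The forecaster assumed a moderate electronic pairing and a barrier to go with it. The forecaster reasoned that two pi bonds would give way to two new sigma bonds. It expected a strongly downhill step even with a saturated carbon left in the ring.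

Now for the climb. Energies are given in electronic energy at ωB97M-V/def2-TZVP//B3LYP-D3(BJ)/def2-SVP in the gas phase and a barrier is counted from the separated molecules, unless something else is named. On that footing the calculation gives a barrier of 19.3 kcal/mol at ωB97M-V/def2-TZVP//B3LYP-D3(BJ)/def2-SVP in the gas phase, in electronic energy, above the separated molecules. The blind forecast of 21.0 kcal/mol for the barrier in electronic energy above the separated molecules at ωB97M-V/def2-TZVP//B3LYP-D3(BJ)/def2-SVP in the gas phase was 1.7 kcal/mol too high, which counts as a hit.

Next comes the choice of method. Keeping the structures of the saddle point and of the minima on both sides as B3LYP-D3(BJ)/def2-SVP gave them, the barrier in electronic energy above the separated molecules in the gas phase is 14.4 kcal/mol at B3LYP-D3(BJ)/def2-SVP, 19.2 kcal/mol at M06-2X/6-311+G(d,p), 19.2 kcal/mol at ωB97X-D/def2-SVP and 19.3 kcal/mol at ωB97M-V/def2-TZVP. In electronic energy in the gas phase, the change from B3LYP-D3(BJ)/def2-SVP to M06-2X/6-311+G(d,p)//B3LYP-D3(BJ)/def2-SVP raises the barrier, counted from the separated molecules, by 4.8 kcal/mol. Likewise, in electronic energy in the gas phase, the change from B3LYP-D3(BJ)/def2-SVP to ωB97X-D/def2-SVP//B3LYP-D3(BJ)/def2-SVP raises the barrier, counted from the separated molecules, by 4.8 kcal/mol.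

Last comes the surrounding medium. The barrier, counted from the separated molecules, rises by 1.5 kcal/mol on the way from the gas phase into a conductor-like polarizable continuum model of acetonitrile, at B3LYP-D3(BJ)/def2-SVP, in electronic energy. With the second model of that solvent, the barrier, counted from the separated molecules, rises by 1.1 kcal/mol on the way from the gas phase into the SMD (solvation model based on density) continuum model of acetonitrile, at B3LYP-D3(BJ)/def2-SVP, in electronic energy. In the other solvent, the barrier, counted from the separated molecules, moves by 0.9 kcal/mol on the way from the gas phase into a conductor-like polarizable continuum model of toluene, at B3LYP-D3(BJ)/def2-SVP, in electronic energy: the two values count as about the same. And with its second model, the barrier, counted from the separated molecules, moves by 0.9 kcal/mol on the way from the gas phase into the SMD (solvation model based on density) continuum model of toluene, at B3LYP-D3(BJ)/def2-SVP, in electronic energy: the two values count as about the same.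

That leaves where the step leads. The path closes on a reaction energy of -40.5 kcal/mol at B3LYP-D3(BJ)/def2-SVP in the gas phase, in electronic energy, between the minima at the two ends of the path. It also closes on a reaction energy of -44.3 kcal/mol at ωB97M-V/def2-TZVP//B3LYP-D3(BJ)/def2-SVP in the gas phase, in electronic energy, between the minima at the two ends of the path. The two sides show a reaction energy of -51.6 kcal/mol at ωB97M-V/def2-TZVP//B3LYP-D3(BJ)/def2-SVP in the gas phase, in electronic energy, between the separate, relaxed molecules of the two sides. The blind forecast of -40.0 kcal/mol for the reaction energy in electronic energy between the separate, relaxed molecules of the two sides at ωB97M-V/def2-TZVP//B3LYP-D3(BJ)/def2-SVP in the gas phase was 11.6 kcal/mol too high.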